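`[H]/N=[C:14](/[O:4][CH2:12][NH2:10])[CH:13]=C` is where the first reaction starts, and `C=[C:8](C)[C@@H:6](N)[C:3](=O)[NH2:11]` is where the second reaction starts.

Read the starting molecule of the first reaction atom by atom. C14 is the hub: it holds a double bond to a nitrogen that carries one hydrogen, a single bond to O4, and a single bond to C13, the inner carbon of a vinyl group. O4 leads on to C12, a methylene carbon with two hydrogens, one of them named H12, and C12 ends in the amino group N10. The right-hand side of `[H]/N=[C:14](/[O:4][CH2:12][NH2:10])[CH:13]=C>>[NH2+:10]=[CH-:12].N=[C:14]=[O:4].C=[CH2:13]` has three fragments. Check each cut. C12-O4 breaks, which frees the carbon-nitrogen end from the oxygen. C14-C13 breaks, which frees the vinyl group from the hub. C12-H12 breaks and C13-H12 forms: the hydrogen leaves the methylene carbon and caps the vinyl carbon that has been cut off. The result is ethene, `C=[CH2:13]`. What remains of the hub is `N=[C:14]=[O:4]`, in which C14-O4 rises to a double bond while the double bond to nitrogen is kept, giving two cumulated double bonds on one carbon. The third fragment is `[NH2+:10]=[CH-:12]`: C12-N10 rises to a double bond, C12 keeps one hydrogen and is drawn with a formal negative charge, and N10 keeps both of its hydrogens and is drawn with a formal positive charge. At the saddle point five of the six named atoms form a ring, H12, C12, O4, C14 and C13; N10 stands outside it, joined through C12-N10, which rises to a double bond.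

Now the starting molecule of the second reaction. C6 is its centre, a stereocentre with four different neighbours: a hydrogen, an amino group, C8 and C3. C8 is the inner carbon of an isopropenyl group, with a methyl group and a terminal methylene attached by a double bond. C3 is the carbon of a primary amide, with a double bond to oxygen and the amino group N11. `C=[C:8](C)[C@@H:6](N)[C:3](=O)[NH2:11]>>N[CH:6]=[C:3]=O.C=[C:8](C)[NH2:11]` has two fragments on its right. C6-C8 breaks, C3-N11 breaks and C8-N11 forms: the amide nitrogen, with both of its hydrogens, changes carbon partner from C3 to C8, and C8 gives up C6 in exchange. C6-C3 rises to a double bond. The fragment `N[CH:6]=[C:3]=O` has two cumulated double bonds on C3 and still carries the amino group and the hydrogen of C6. The fragment `C=[C:8](C)[NH2:11]` is the isopropenyl group with N11 in the place where C6 used to be. The reacting atoms C8, C6, C3 and N11 form a ring of four atoms at the saddle point. No hydrogen is among them; each of the ten hydrogens stays on the atom that holds it at the start.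

Where are the two alike? Each begins with a single molecule built of carbon, nitrogen, oxygen and hydrogen, each has an amino group and a terminal carbon-carbon double bond, each cuts a carbon-carbon bond next to that alkene, and each leaves behind a fragment with two cumulated double bonds ending in oxygen. Where do they part? The first reaction gives three fragments and the second two. The first reaction breaks three bonds and forms one; the second breaks two and forms one. The ring at the saddle point has five atoms in the first reaction and four in the second. One fragment of the first reaction is drawn with formal charges, and the fragments of the second are drawn free of them. The group that moves is a lone hydrogen atom in the first reaction and a whole amino group in the second. The list of differences is long.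

Checked against the lists of changing bonds, one or more of the bonds that form or break in the first reaction end at a hydrogen atom, in the second reaction none does; both start from one molecule and end as more than one. Each barrier is counted from the minimum at the reactant end of the path; all stand at ωB97M-V/def2-TZVP on geometries from B3LYP-D3(BJ)/def2-SVP in the gas phase. A frequency calculation at B3LYP-D3(BJ)/def2-SVP gives the zero-point and thermal terms; the temperature is 298.15 K. The first reaction's barrier in kcal/mol: electronic energy 96.3; with zero-point energy 88.6; enthalpy 89.5; free energy (harmonic, 1 atm) 87.0; free energy (low modes after Grimme, 1 M) 87.4. For the second reaction, in kcal/mol: 95.5 in electronic energy, 92.5 with zero-point energy, 92.5 as an enthalpy, 92.8 as a free energy (harmonic, 1 atm), 92.6 as a free energy (low modes after Grimme, 1 M). From 1 atm to 1 M neither free-energy barrier moves: in each reaction one species becomes one saddle point. Apart from the standard state, the last step moves the first reaction's barrier by +0.4 and the second's by -0.2 kcal/mol: the low modes' treatment after Grimme.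

For the fragmentation with the migrating hydrogen and the fragmentation with the migrating amide nitrogen, in electronic energy the two barriers lie within 1.0 kcal/mol of each other; in free energy (low modes after Grimme, 1 M) the second reaction's is the higher by 5.2 kcal/mol. H12 goes from carbon C12 to carbon C13 inside one molecule, and the first reaction's zero-point step, -7.7 kcal/mol, lies below the first tenth of the 830 reactions from one molecule, where a hydrogen goes from carbon to carbon: median -3.7, first and last tenth -5.2 and -2.7 kcal/mol. Around the ring of C8, C6, C3 and N11, where every member is carbon or nitrogen, the second reaction's zero-point step, -3.0 kcal/mol, lies between the first and the last tenth of the 2,894 reactions from one molecule with no hydrogen among the atoms whose bonds form or break, whose changing bonds close a ring of four: median -1.9, first and last tenth -3.3 and -0.8 kcal/mol. With both fragmentations in view, zero-point energy shifts the first reaction's barrier by -7.7 and the second reaction's by -3.0 kcal/mol; 4.7 kcal/mol lies between the two steps, and the lower one is the first reaction's. Counting off the drawings gives eight bonds to hydrogen in `[H]/N=[C:14](\[CH:13]=C)[O:4][CH2:12][NH2:10]` and ten in `C=C(C)[C@@H](N)C(N)=O`; above 2,500 cm-1 the first reaction has eight modes in the reactant and seven at the saddle point, the second ten and ten; in both the first count equals the number of bonds to hydrogen atoms; C12-H12, the one bond to hydrogen that breaks in the first reaction, stands beside one such mode that is missing at its saddle point; the second reaction has no bond to hydrogen that breaks and keeps every such mode. C12-H12 is the bond to hydrogen that breaks, and the first reaction's zero-point step has -4.8 from the modes above 2,500 cm-1 and -2.9 kcal/mol from all other modes together, the second's 0.0 and -3.0 kcal/mol: the part of the modes above 2,500 cm-1 is the lower in the first reaction, by 4.8 kcal/mol. The pair at hand puts a hydrogen transfer beside a nitrogen transfer: as in 78 of 100 pairs of this kind, the reaction with a hydrogen among the atoms whose bonds form or break has the lower zero-point step. The modes above 2,500 cm-1 are the stretches of the bonds to hydrogen; in the first reaction the hydrogen whose bond breaks has no such stretch at the saddle point, and that stretch's zero-point energy comes off the barrier.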